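Question: for the addition of the two molecules in `C[C:1]#[N+:5][CH2-:9].C[C:3]1=[CH:8]C1>>C[C:1]1=[N:5][CH2:9][C@:3]2(C)C[C@H:8]12`, how high is the barrier, how long are the two forming bonds at the transition state, and where on the path does that transition state lie?

The forecaster thought at once of a cycloaddition in which both new bonds close in the same step. That much can be followed on the drawn structures. Partner A is `[CH2-:9][N+:5]#[C:1]C`, which bears C1, N5 and C9, and partner B is `C[C:3]1=[CH:8]C1`, which bears C3 and C8. In partner A the nitrogen N5 stands between two carbon ends: C1 bears a methyl group and is drawn with a triple bond to N5, and C9 is a methylene carbon drawn with a negative formal charge. In partner B the atoms C3 and C8 share the double bond of a three-membered ring; C3 bears a methyl group and C8 bears a hydrogen. The bond C1-C8 forms and the bond C9-C3 forms. In the product a five-membered ring shares an edge with the three-membered ring that is kept.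

The forecaster reasoned that both partners should be very reactive. It thought that the occupied frontier orbital of partner A should lie high, and that C9 should act as a nucleophilic end. It reasoned that the ring of partner B would give up part of its angle tension as C3 and C8 pyramidalise. From these two thoughts the forecaster concluded that the barrier above the encounter complex should be low.

On the geometry the forecaster argued from the methyl group on C3. It expected the approach of C9 to C3 to be hampered by that group, and it expected the attack of C1 on the unsubstituted C8 to be the more advanced one. The forecaster pictured a short distance for C1-C8, and it pictured a clearly longer one for C9-C3. Since the barrier should be low and the reaction should release much energy, the forecaster judged that the transition state would come early on the path.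

Now to the calculation, beginning with the geometry of the saddle point. The optimised structure has C1-C8 at 2.52 Å at the transition state. On this distance, the forecast of 2.20 Å for C1-C8 was 0.32 Å too short. The other contact appears with C9-C3 at 2.58 Å. The forecast of 2.60 Å for C9-C3 was 0.02 Å too long, which counts as a hit. For scale, the bicyclic minimum has C1-C8 at 1.50 Å at the product end of the path and C9-C3 at 1.54 Å.

How far the bonding has come is the next question, and it needs a definition: the bond orders are of Wiberg's kind, in the IAO basis, at B3LYP-D3(BJ)/def2-SVP. By that measure C1-C8 has made 18% of its change in bond order at the transition state, and C9-C3 has made 17% of its change in bond order. The bond inside partner B is found with a bond order of 1.69 for C8-C3, and the bond from the methylene end to nitrogen with a bond order of 1.48 for C9-N5. The calculation also assigns a synchronicity of 0.98 at the transition state. As to the place of the saddle point on the path, the blind forecast that the transition state would be early holds: the transition state is early.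

What remains is the energy, and its convention comes before any value: barriers are counted from the complex of the two partners; unless something else is named they are given in electronic energy, in the gas phase, at ωB97M-V/def2-TZVP//B3LYP-D3(BJ)/def2-SVP. A look at the two partners separately shows what the climb is made of: the 6.8 kcal/mol of electronic energy to distort partner A, the 4.4 kcal/mol of electronic energy to distort partner B and the electronic interaction energy of -9.6 kcal/mol between them add up to the barrier of 1.6 kcal/mol in electronic energy above the separated molecules at B3LYP-D3(BJ)/def2-SVP in the gas phase. The frontier orbitals of the two molecules can be set against each other as well: the gap from the HOMO of partner A to the LUMO of partner B at B3LYP-D3(BJ)/def2-SVP, 5.8 eV, is smaller than the gap from the HOMO of partner B to the LUMO of partner A at B3LYP-D3(BJ)/def2-SVP, 6.4 eV. Between the two minima that the path connects, the calculation finds a reaction energy in electronic energy between the minima at the two ends of the path at ωB97M-V/def2-TZVP//B3LYP-D3(BJ)/def2-SVP in the gas phase that comes to -99.4 kcal/mol. The quantity that the question asks for is counted from the complex, and the computed profile has a barrier in electronic energy above the complex of the two partners at ωB97M-V/def2-TZVP//B3LYP-D3(BJ)/def2-SVP in the gas phase that comes to 7.4 kcal/mol. Against this value, the blind forecast of 6.0 kcal/mol for the barrier in electronic energy above the complex of the two partners at ωB97M-V/def2-TZVP//B3LYP-D3(BJ)/def2-SVP in the gas phase was 1.4 kcal/mol too low, which counts as a hit.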